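`CC[C@H:7]([CH2:6]C(F)(F)F)[O:2][C:5](SC)=[S:9]`

How high does the barrier of the step that follows come out at each of four levels of theory, on one set of optimised structures?

The ring of atoms in which the bonds change runs through H6, C6, C7, O2, C5 and S9, six atoms at the saddle point of `CC[C@H:7]([CH2:6]C(F)(F)F)[O:2][C:5](SC)=[S:9]>>CC/[CH:7]=[CH:6]/C(F)(F)F.CS[C:5](=[O:2])[SH:9]`. The step drawn here, read from left to right, is a Chugaev elimination. In the reactant O2 links C7 to C5, and C5 carries S9 and a methylthio group; C6, next to C7, carries H6 and the trifluoromethyl group. Reading across the arrow, H6-S9 forms, H6-C6 breaks and C7-O2 breaks. C6-C7 rises to a double bond, O2-C5 rises to a double bond, and C5-S9 drops to a single bond. One product is an alkene with the trifluoromethyl group on C6; the other holds C5, O2, S9, H6 and the methylthio group.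

How high is the saddle point, what separates the two sides in energy, and how far do these numbers differ between levels? The saddle point and the minima on both sides were optimised at B3LYP-D3(BJ)/def2-SVP, and each further level is a single point on those geometries. Unless the sentence names something else, read every energy as electronic energy at B3LYP-D3(BJ)/def2-SVP in the gas phase and every barrier as measured from the reactant at its lowest located minimum. On its own geometries the step faces a barrier that comes to 37.4 kcal/mol above the reactant at its lowest located minimum, in electronic energy at B3LYP-D3(BJ)/def2-SVP in the gas phase. For the two sides the calculation arrives at a reaction energy that comes to 18.0 kcal/mol between the separate, relaxed molecules of the two sides, in electronic energy at B3LYP-D3(BJ)/def2-SVP in the gas phase.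

What does the first single point give? On those geometries the calculation yields a barrier that comes to 38.3 kcal/mol above the reactant at its lowest located minimum, in electronic energy at B3LYP-D3(BJ)/6-31G(d)//B3LYP-D3(BJ)/def2-SVP in the gas phase. For the two sides it yields a reaction energy that comes to 20.5 kcal/mol between the separate, relaxed molecules of the two sides, in electronic energy at B3LYP-D3(BJ)/6-31G(d)//B3LYP-D3(BJ)/def2-SVP in the gas phase. In electronic energy in the gas phase, the change from B3LYP-D3(BJ)/def2-SVP to B3LYP-D3(BJ)/6-31G(d)//B3LYP-D3(BJ)/def2-SVP moves the barrier, counted from the reactant at its lowest located minimum, by 0.9 kcal/mol: the two values count as about the same.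

What comes with the next single point? On those geometries the step faces a barrier that comes to 34.1 kcal/mol above the reactant at its lowest located minimum, in electronic energy at B3LYP-D3(BJ)/def2-TZVP//B3LYP-D3(BJ)/def2-SVP in the gas phase. Its two sides stand at a reaction energy that comes to 10.1 kcal/mol between the separate, relaxed molecules of the two sides, in electronic energy at B3LYP-D3(BJ)/def2-TZVP//B3LYP-D3(BJ)/def2-SVP in the gas phase. In electronic energy in the gas phase, the change from B3LYP-D3(BJ)/def2-SVP to B3LYP-D3(BJ)/def2-TZVP//B3LYP-D3(BJ)/def2-SVP lowers the barrier, counted from the reactant at its lowest located minimum, by 3.3 kcal/mol.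

And the last single point? On the same geometries the calculation has a barrier that comes to 39.8 kcal/mol above the reactant at its lowest located minimum, in electronic energy at ωB97X-D/6-311+G(d,p)//B3LYP-D3(BJ)/def2-SVP in the gas phase. For the two sides it comes to a reaction energy that comes to 13.7 kcal/mol between the separate, relaxed molecules of the two sides, in electronic energy at ωB97X-D/6-311+G(d,p)//B3LYP-D3(BJ)/def2-SVP in the gas phase. In electronic energy in the gas phase, the change from B3LYP-D3(BJ)/def2-SVP to ωB97X-D/6-311+G(d,p)//B3LYP-D3(BJ)/def2-SVP raises the barrier, counted from the reactant at its lowest located minimum, by 2.4 kcal/mol.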